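Notes to self, starting with the drawing alone. In the alkene `O=C(C(F)(F)F)[CH:4]=[CH2:10]`, C4 carries one hydrogen and a ketone carbonyl group, and the carbonyl carbon in turn bears a trifluoromethyl group. C10 is a bare methylene end: two hydrogens and no substituent. The alkene's only substituent therefore stands on C4. The other partner, `C[C:9](=[O:3])[O:8][OH:2]`, is peracetic acid. C9 bears a methyl group, is double-bonded to O3 and single-bonded to O8. O8 is joined to O2, and O2 carries H2.

Written out, the whole step is `O=C(C(F)(F)F)[CH:4]=[CH2:10].C[C:9](=[O:3])[O:8][OH:2]>>O=C(C(F)(F)F)[C@H:4]1[CH2:10][O:2]1.C[C:9]([OH:3])=[O:8]`.

The step drawn here, read from left to right, is an epoxidation of an alkene by a peracid (the Prilezhaev reaction).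

Now the atom-by-atom account. O2 is the oxygen that gets handed over: it starts on O8 and H2 and ends on C4 and C10. H2 goes to O3. Three bonds form: C10-O2, C4-O2 and H2-O3. Two bonds break: O2-H2 and O2-O8. Three further bonds change their order as drawn. C10-C4 drops to a single bond, O8-C9 rises to a double bond, and C9-O3 drops to a single bond.

Reading the products from there, `O=C([C@H:4]1[CH2:10][O:2]1)C(F)(F)F` is an epoxide, a three-membered ring of two carbons and one oxygen, and the ketone carbonyl and its trifluoromethyl group hang on that ring. C4 keeps its hydrogen and its carbonyl group, and it is now a stereocentre, drawn with one configuration. C10 keeps its two hydrogens and is now a ring methylene. The second product, `C[C:9](=[O:8])[OH:3]`, is acetic acid. Its hydroxyl oxygen is O3, which was the carbonyl oxygen of the peracid, and its carbonyl oxygen is O8, which was the inner peroxy oxygen. So the two oxygens on C9 swap roles in the same step. The methyl group on C9 stays as it is, and so do the ketone carbonyl group and the trifluoromethyl group on the alkene side: none of their bonds is among the changes above. The transition state computed for this step has the ketone carbonyl group s-cis to the reacting double bond.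

Energies are electronic, at B3LYP-D3(BJ)/def2-SVP in the gas phase, counted from the complex of the two partners; how far a bond has come means the share made of its change in Wiberg bond order between the path's two ends. This step's barrier is 25.2 kcal/mol and its reaction energy -47.3 kcal/mol. The saddle point has C10-O2 at 1.79 Å (bond order 0.48), C4-O2 at 2.25 Å (bond order 0.24), H2-O3 at 1.61 Å (bond order 0.16), O2-H2 at 1.02 Å (bond order 0.69) and O2-O8 at 1.77 Å (bond order 0.57). At the saddle point the several forming and breaking bonds have come 29% of their way on the mean; its class, 120 steps computed alike, has a median of 28%, with eight of ten from 23% to 32%: this step lies inside that span. Up to a reaction energy of -52.6 kcal/mol, their median, these steps make up the more downhill half, with saddle points at a median of 27%; the other half at 29%: in this class the bonds have come less far at the saddle points of the more downhill steps; this step is of the less downhill half. Three classes, computed alike and ordered by their median reaction energies, each with that median and, behind it, the median of how far the bonds have come at its saddle points: this step's class, 120 steps: -52.6 kcal/mol, 28%; a 1,3-dipolar cycloaddition of a nitrone to an alkene, 415 steps: -20.9 kcal/mol, 39%; a [2+2] cycloreversion of a cyclobutanone to a ketene and an alkene, 32 steps: +22.7 kcal/mol, 52%. On a next step of this step's class allow for 5 points to either side of the class's median: eight of ten or more of its steps lie within that; less far the more downhill that next step is.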